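`C[S@:1]([CH2:4][CH3:6])=[N:2]S(=O)(=O)C1CCC1`

On S1 of the reactant sit a methyl group, an ethyl group attached through C4, and N2, which carries a sulfonyl group bearing a cyclobutyl ring: `C[S@:1]([CH2:4][CH3:6])=[N:2]S(=O)(=O)C1CCC1>>[CH2:6]=[CH2:4].C[S:1][NH:2]S(=O)(=O)C1CCC1`. As drawn, from left to right, this step is a syn elimination of a sulfilimine over five centres, the nitrogen taking the beta hydrogen, giving an alkene and a sulfenamide. The reactant is drawn with a defined configuration at S1, whose three substituents differ from one another. C4 is a methylene carbon bonded to S1 and C6, and C6 is the methyl end of the ethyl group, with H6 among its three hydrogens. N2 bears no hydrogen in the reactant and is joined to S1 by a drawn double bond. H6 passes from C6 to N2: H6-C6 breaks and H6-N2 forms. C4-S1 breaks, and C6-C4 rises to a double bond. C4 and C6 make up ethene, `[CH2:6]=[CH2:4]`. In the other product, the sulfenamide `C[S:1][NH:2]S(=O)(=O)C1CCC1`, S1 bears the methyl group and a single bond to N2, and N2 bears the former H6 and the sulfonyl group. The geometries are those optimised in the gas phase, and a solvent model enters by single-point energies on them; barriers are told in electronic energy, at B3LYP-D3(BJ)/def2-SVP; as its zero a barrier has the reactant at its lowest located minimum. This step has a barrier of 25.1 kcal/mol in the gas phase and one of 25.8 kcal/mol in a conductor-like polarizable continuum model of toluene, a shift of +0.7 kcal/mol with the change of medium. Among the steps counted for the class, 75 in all, the shift of the barrier has +1.7 kcal/mol as its median and +0.7 kcal/mol to +2.5 kcal/mol as the span of eight in ten; this step belongs to those counted and lies at the lower edge of that span. Turning to a further step of this class, the class's rule gives that step's barrier in the conductor-like model of toluene as the one in the gas phase plus 1.7 kcal/mol, in most cases within 1.0 kcal/mol, the farthest that the span runs from its median; what the margin covers is the shift's spread among the counted steps, not a model's error; with 1.0 kcal/mol of margin on 1.7 kcal/mol, eight cases of ten share the sign of the shift, while its size runs from +0.7 kcal/mol to +2.5 kcal/mol. Taking this step as the case, 25.1 kcal/mol plus 1.7 kcal/mol is 26.8 kcal/mol, and the calculation in the conductor-like model of toluene has 25.8 kcal/mol; the two lie 1.0 kcal/mol apart, inside the margin; with nothing added the gap would be 0.7 kcal/mol: on this step the rule does worse than leaving the barrier as it is.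

How often such an estimate holds was counted on some computed cases of the class; for further cases it may hold less often.

This step's gas-phase barrier is better taken from ωB97M-V/def2-TZVP, which on the same geometries gives 34.1 kcal/mol.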